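`COC(=O)C[C:1]#[N+:7][S-:3].c1cc([C:9]#[CH:6])co1>>COC(=O)C[c:1]1[n:7][s:3][c:9](-c2ccoc2)[cH:6]1`

`COC(=O)C[C:1]#[N+:7][S-:3].c1cncc([C:9]#[CH:6])c1>>COC(=O)C[c:1]1[n:7][s:3][c:9](-c2cccnc2)[cH:6]1`

The two reactions drawn here belong to one class: read from left to right, each is a 1,3-dipolar cycloaddition of a nitrile sulfide to an alkyne.

The same in the 3-furyl member and the 3-pyridyl member: the dipole. S3 is bonded to N7, and N7 is triple-bonded to C1, with a formal positive charge on N7 and a formal negative charge on S3. C1 carries a methylene carbon, and that methylene carries the methyl ester group. The partner in each reaction is a terminal alkyne: C6 is the end carbon with its hydrogen, and C9 is the inner carbon with the ring substituent.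

Two bonds form, C1-C6 and S3-C9, and no bond is drawn as breaking. C1-N7 and C6-C9, both drawn as triple bonds at the start, remain between the same atoms and end as bonds of the new ring.

The one changed group sits on C9, so it stands directly on an atom of the new S3-C9 bond. In the 3-furyl member it is a five-membered ring with one oxygen. In the 3-pyridyl member it is a six-membered ring with one nitrogen. In each, one ring carbon lies between the carbon attached to C9 and the ring's heteroatom.

Each product has a five-membered ring made of C1, N7, S3, C9 and C6, with S3 bonded to N7. On that ring, C1 holds the methylene and ester, C6 its hydrogen, and C9 the furan or pyridine ring.

No lower barrier is named where the two lie within 1.0 kcal/mol; all barriers here come from one level, B3LYP-D3(BJ)/def2-SVP, in the gas phase; one set of geometries, from B3LYP-D3(BJ)/def2-SVP, serves both kinds of energy, and the harmonic frequencies come from there too; the zero of both barriers is the separated molecules; a zero-point-corrected energy holds the electronic energy and the zero-point energy of the harmonic vibrations.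

In electronic energy the calculation gives 5.2 kcal/mol for the 3-furyl member and 4.1 kcal/mol for the 3-pyridyl member: the two lie 1.1 kcal/mol apart, and the 3-pyridyl member has the lower barrier.

In the zero-point-corrected energy, the 3-furyl member has a barrier of 5.9 kcal/mol and the 3-pyridyl member one of 4.7 kcal/mol, a gap of 1.2 kcal/mol with the 3-pyridyl member as the lower.

From electronic energy to the zero-point-corrected energy the 3-furyl member's barrier moves by +0.7 kcal/mol and the 3-pyridyl member's by +0.6 kcal/mol; the 3-pyridyl member's barrier less the 3-furyl member's makes a gap of -1.1 kcal/mol before the change and of -1.2 kcal/mol after, a move of 0.1 kcal/mol.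

Among 312 counted pairs that 247 reactions of the class form, the sizes of the moves have these medians: 0.4 kcal/mol for a barrier, 0.1 kcal/mol for a gap; for eight of ten gaps the move is 0.3 kcal/mol or less; the order that is called in electronic energy, in 99 pairs, stands in the zero-point-corrected energy in 96, is turned round in none and is too close to call in 3; the count holds this pair too.

Should a further pair of this class come up, take the gap in electronic energy as the estimate of the gap in the zero-point-corrected energy, usually to within 0.3 kcal/mol; against a gap's 0.1 kcal/mol, a barrier's own median move is 0.4 kcal/mol: twice as much or more; these numbers are on the change of the kind of energy alone, not on how true the harmonic treatment is.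

For this pair the gap's move is 0.1 kcal/mol: within the 0.3 kcal/mol of eight in ten; the pair's order holds: the 3-pyridyl member has the lower barrier in electronic energy and in the zero-point-corrected energy.

How often such an estimate holds was counted on some computed cases of the class; for further cases it may hold less often.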